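Notes to self on this step, starting from the drawing. The reactant is `C[N:5](N)[C:1](=O)C[NH:8][C:4](=O)O`. N5 carries a methyl group and an amino group and sits on the carbonyl carbon C1. C1 is joined through one methylene group to N8, which still has its hydrogen. N8 in turn sits on C4, the carbon of the carbamic acid end, which bears a carbonyl oxygen and a hydroxyl group. The products are `O=[C:1]1C[NH:8]1` and `C[N:5](N)[C:4](=O)O`.

Four bonds are involved. N5-C4 forms and N8-C1 forms. N8-C4 breaks and N5-C1 breaks. The two nitrogens swap their carbonyl carbons, and the four reacting atoms make up a ring of four atoms at the transition state. In the first product C1, the methylene carbon and N8 close a ring of three atoms that includes the carbonyl carbon. Nothing from outside takes part.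

What one would expect from the structures alone, as a forecaster argued it. The forecaster reasoned that both nitrogens share their lone pairs with a carbonyl group, so that cutting the two old bonds should cost that stabilisation. It thought the attacking nitrogens should be poor nucleophiles on the same grounds. The forecaster judged the small ring product to be very costly to make, so the step should run against the energy and the transition state should look like the products. On the sequence, the forecaster pictured C4 as the site that N5 would attack at the start, and it expected a tetrahedral arrangement at C4 to build up while N8-C4 would still be short. Only then, the forecaster thought, would N8 be released onto C1 and N5-C1 give way. It expected one transition state with the events spread over two phases, and a very high barrier.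

Now the path itself. Conventions to fix beforehand: unless something else is named, an energy here is an electronic energy at B3LYP-D3(BJ)/def2-SVP in the gas phase, and a barrier is counted from the minimum at the reactant end of the path. Also, the bond orders are of Wiberg's kind, in the IAO basis.

A point near the reactant end shows where the two nitrogens stand relative to their new carbons and what the old bonds look like there: 25% into the stretch of the path in which the bonds change, the electronic energy at B3LYP-D3(BJ)/def2-SVP in the gas phase stands at 41.1 kcal/mol above the minimum at the reactant end of the path; N5-C4 is 2.12 Å long (bond order 0.19), N8-C1 is 2.12 Å long (0.07), N8-C4 is 1.42 Å long (0.99), N5-C1 is 1.43 Å long (0.99).

Next question: where on this stretch is the top? In the calculation, the transition state lies at 65% of the stretch of the path in which the bonds change. On position, the blind forecast that the transition state would be late holds: judged by how far the bond changes have come, the transition state is late.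

How high is the top? The path's own level yields a barrier in electronic energy above the minimum at the reactant end of the path at B3LYP-D3(BJ)/def2-SVP in the gas phase that comes to 84.5 kcal/mol. A single point on the same geometry comes out as a barrier in electronic energy above the minimum at the reactant end of the path at ωB97M-V/def2-TZVP//B3LYP-D3(BJ)/def2-SVP in the gas phase that comes to 81.6 kcal/mol. The blind forecast of 55.0 kcal/mol for the barrier in electronic energy above the minimum at the reactant end of the path at B3LYP-D3(BJ)/def2-SVP in the gas phase was 29.5 kcal/mol too low.

What about the sequence of bond changes? N8 is the atom that both gives up a carbon and takes one on, and along the path N8-C4 and N8-C1 change together. For the pair at C4, the blind forecast that N5-C4 would change before N8-C4 along the path stays open: the calculation does not settle it. Regarding the overall shape of the path: the forecast that the path would run in two stages holds: the path runs in two stages through a single transition state, with no minimum between them.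

What remains is the product end, where to look at the two new bonds, at the distances across the two cut ones, and at the energy that is left: 100% into the stretch of the path in which the bonds change, the electronic energy at B3LYP-D3(BJ)/def2-SVP in the gas phase stands at 60.0 kcal/mol above the minimum at the reactant end of the path; N5-C4 is 1.37 Å long (bond order 1.12), N8-C1 is 1.37 Å long (1.08), N8-C4 is 2.60 Å long (0.01), N5-C1 is 2.36 Å long (0.08).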